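Which bonds have to be made and broken in `O=[C:8]=[CH2:1].C[Si](C)(C)[C:9]#[CH:3]>>C[Si](C)(C)[C:9]1=[CH:3][C:8](=O)[CH2:1]1`?

As drawn, from left to right, this step is a [2+2] cycloaddition of a ketene with an alkyne to a cyclobutenone.

Two bonds form, C1-C9 and C8-C3, and none breaks. C1-C8 drops to a single bond. C3-C9, a triple bond on the left, is a double bond on the right.

What are the molecules on each side? On the left stand ketene, `[CH2:1]=[C:8]=O`, and ethynyltrimethylsilane, `[CH:3]#[C:9][Si](C)(C)C`. The product, `C[Si](C)(C)[C:9]1=[CH:3][C:8](=O)[CH2:1]1`, has a four-membered ring of C1, C9, C3 and C8.

What sits at the reacting atoms? C1 is the methylene end of ketene, with two hydrogens, and is the methylene carbon of the ring. C8, the central carbon of ketene, bears the oxygen and is the carbonyl carbon of the ring. C3 is the terminal carbon of the alkyne and carries one hydrogen. C9 bears the trimethylsilyl group, on both sides of the step.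

The energies are electronic, in the gas phase; the geometries come from B3LYP-D3(BJ)/def2-SVP and stay the same at both levels; a reaction energy is the difference between the separate, relaxed molecules of the two sides. From B3LYP-D3(BJ)/def2-SVP to ωB97M-V/def2-TZVP this step's reaction energy goes from -34.6 kcal/mol to -30.3 kcal/mol; that is a shift of +4.3 kcal/mol. In this class, with 76 steps counted, shifts run from +0.3 kcal/mol to +3.5 kcal/mol in eight cases of ten, with a median of +2.2 kcal/mol; this step, one of those counted, lies over that span. Given a further step of the class, add 2.2 kcal/mol to its reaction energy at B3LYP-D3(BJ)/def2-SVP to estimate the one at ωB97M-V/def2-TZVP, allowing 1.9 kcal/mol, that span's farthest reach from its median; that margin is on the change of level alone. Applied to this step, the rule turns -34.6 kcal/mol into -32.4 kcal/mol (plus 2.2 kcal/mol); the value computed at ωB97M-V/def2-TZVP is -30.3 kcal/mol; the two values lie 2.1 kcal/mol apart, outside the margin.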